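Exam question: in `C[C:2]#[N+:3][O-:7].COC[C:5]#[CH:4]>>COC[c:5]1[c:2](C)[n:3][o:7][cH:4]1`, which atoms of the two reactants become bonded, and what does each of those atoms carry? A methyl group sits on C2 of `C[C:2]#[N+:3][O-:7]`, where C2 is bonded to N3 and N3 to O7. In `COC[C:5]#[CH:4]`, a methoxymethyl group sits on C5, and C4, the other alkyne carbon, carries one hydrogen. As drawn, from left to right, this step is a 1,3-dipolar cycloaddition of a nitrile oxide to an alkyne. The product is the isoxazole `COC[c:5]1[c:2](C)[n:3][o:7][cH:4]1`, a ring of five atoms. C2-C5 is a new bond, and O7-C4 is the other new bond. N3 bears a formal positive charge and O7 a formal negative charge in the nitrile oxide; both atoms are neutral as drawn in the product. C2-N3 and C5-C4 are triple as drawn in the reactants; on the product side, both are ring bonds. The energies are electronic, in the gas phase; reaction energies are differences between the separate, relaxed molecules of the two sides; both levels are run on one set of geometries, from B3LYP-D3(BJ)/def2-SVP. For this step the calculation gives a reaction energy of -82.2 kcal/mol at B3LYP-D3(BJ)/def2-SVP and of -84.4 kcal/mol at ωB97M-V/def2-TZVP: the reaction energy shifts by -2.2 kcal/mol. Among the 231 steps counted for this class, the same change of level shifts the reaction energy by -3.5 kcal/mol in the median, by -4.5 kcal/mol to -2.6 kcal/mol in eight of ten; among those counted, this step lies over that span. For a further step in this class, its reaction energy at B3LYP-D3(BJ)/def2-SVP less 3.5 kcal/mol stands for the one at ωB97M-V/def2-TZVP, allowing 1.0 kcal/mol, as far as that span reaches from the median; such a margin covers the move from one level to the other and says nothing of the error left at the second. Worked on this step, -82.2 kcal/mol less 3.5 kcal/mol makes -85.7 kcal/mol; the calculation at ωB97M-V/def2-TZVP has -84.4 kcal/mol, 1.3 kcal/mol away, outside the margin.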